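Take `C/[C:6](=[N:4]\c1ccccc1)[N-:2][N+:3]#[C:7]c1ccncc1>>C[c:6]1[n:4](-c2ccccc2)[c:7](-c2ccncc2)[n:3][n:2]1`: the one bond that has to be made is C7-N4, and no bond is drawn as breaking. Which atoms have to meet? C7 and N4, the two ends of a chain that runs C7, N3, N2, C6, N4. What else has to change along the way? C6-N4 drops to a single bond and N2-C6 gains double-bond character, in the same step. C7-N3 is a triple bond in the reactant, and it ends up as a double bond inside the new ring. The reactant carries a negative formal charge on N2 and a positive one on N3, and the product carries neither. That product holds a five-membered ring of two carbons and three nitrogens, with a phenyl group on one ring nitrogen and a methyl group on a ring carbon.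

What is common to all five members, and what is open to doubt? The common part can be read off the drawings. In every reactant the phenyl group stays on N4, the methyl group stays on C6, and the same chain has to close. Only the group on C7 varies, and that needs a careful look, member by member.

Three members put a ring drawn with double bonds on C7. The 4-pyridyl member, shown above, has its ring nitrogen three ring bonds away from the carbon attached to C7. The 3-pyridyl member, `C/C(=N\c1ccccc1)[N-][N+]#Cc1cccnc1`, has its ring nitrogen two ring bonds away from that carbon. The 2-furyl member, `C/C(=N\c1ccccc1)[N-][N+]#Cc1ccco1`, has a five-membered ring whose oxygen stands directly beside the point of attachment.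

The other two members put a saturated carbon on C7. The (methoxycarbonyl)methyl member, `COC(=O)C[C:7]#[N+:3][N-:2]/[C:6](C)=[N:4]/c1ccccc1`, has a methylene carbon there, with the ester group attached to that methylene. The 1,3-dioxolan-2-yl member, `C/[C:6](=[N:4]\c1ccccc1)[N-:2][N+:3]#[C:7]C1OCCO1`, has a ring carbon there that bears two oxygens. Each group hangs on C7, one of the two atoms of the new bond, and N4 with its phenyl group is the same throughout.

Three things remain open. How high is the climb to the transition state in each member? Does the energy between the two ends of the path differ from member to member along with it? And how far apart do C7 and N4 stand at the transition state? Those questions need numbers, and numbers need a stated ground to stand on. Energies are given in electronic energy at ωB97M-V/def2-TZVP//B3LYP-D3(BJ)/def2-SVP in the gas phase and a barrier is counted from the minimum at the reactant end of the path, unless something else is named.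

The first thing to know is the height of the climb. In rising order of the barrier in electronic energy above the minimum at the reactant end of the path at ωB97M-V/def2-TZVP//B3LYP-D3(BJ)/def2-SVP in the gas phase: the (methoxycarbonyl)methyl member, 1.4 kcal/mol; the 2-furyl member, 2.9 kcal/mol, and the 4-pyridyl member, 3.3 kcal/mol, and the 3-pyridyl member, 3.4 kcal/mol, and the 1,3-dioxolan-2-yl member, 3.7 kcal/mol, about the same. A careful reader then asks how wide the whole set is, and for the five members the calculation yields a range of 2.3 kcal/mol between the lowest and the highest value of the barrier in electronic energy above the minimum at the reactant end of the path at ωB97M-V/def2-TZVP//B3LYP-D3(BJ)/def2-SVP in the gas phase in the series.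

A barrier alone leaves the other end of the path open. What lies between the two minima in each member? In rising order of the reaction energy in electronic energy between the minima at the two ends of the path at ωB97M-V/def2-TZVP//B3LYP-D3(BJ)/def2-SVP in the gas phase: the (methoxycarbonyl)methyl member, -63.6 kcal/mol, and the 1,3-dioxolan-2-yl member, -63.4 kcal/mol, about the same; the 2-furyl member, -60.8 kcal/mol, and the 4-pyridyl member, -60.8 kcal/mol, and the 3-pyridyl member, -59.9 kcal/mol, about the same.

One question is left: where on the path does each saddle point stand? Any answer to that needs a yardstick for bonds. The bond orders are of Wiberg's kind, in the IAO basis, at B3LYP-D3(BJ)/def2-SVP. With that settled, the position can be stated: the transition state is early in all five members. What distance belongs to that statement, for the one bond being made? Among the three members with a ring drawn with double bonds on C7, the optimised structures have C7-N4 at 2.49 Å at the transition state of the 4-pyridyl member, C7-N4 at 2.53 Å at the transition state of the 2-furyl member and C7-N4 at 2.49 Å at the transition state of the 3-pyridyl member. The two members with a saturated carbon on C7 have C7-N4 at 2.51 Å at the transition state of the (methoxycarbonyl)methyl member and C7-N4 at 2.48 Å at the transition state of the 1,3-dioxolan-2-yl member.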